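Look at the bonds that have to be made and broken between the named atoms of this reaction: `C[N+:2](C)([C@H:4](C(N)=O)[CH3:5])[O-:8]>>NC(=O)[CH:4]=[CH2:5].C[N:2](C)[OH:8]`. The step drawn here, read from left to right, is a Cope elimination. You have one bond to make, H5-O8, and two to break, H5-C5 and C4-N2.

What is the starting molecule? It is an amine oxide, neutral overall: N2 carries a formal positive charge and O8 a formal negative charge. Besides O8, N2 bears two methyl groups and C4. What sits on C4? You find one hydrogen, a primary amide group, C5 and N2: four different neighbours, and C4 is a stereocentre as drawn. C5 is a methyl carbon, and H5 is one of its three hydrogens. Now trace the reacting atoms through the drawing: O8 is bonded to N2, N2 to C4, C4 to C5, and C5 to H5. You can read them as one connected chain, with O8 at one end and H5 at the other.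

Where does H5 go? It leaves C5 and ends up on O8, at the far end of that chain. And the amide group? None of its bonds stands among those that change, and it stays on C4.

What comes out? You get two neutral molecules. C5-C4 rises to a double bond, which gives acrylamide, with one hydrogen on C4 and two on C5. The other product is a hydroxylamine: N2 bears its two methyl groups and O8, and O8 now bears the former H5.

Both barriers are electronic energies in the gas phase, counted from the reactant at its lowest located minimum, on geometries from B3LYP-D3(BJ)/def2-SVP. +9.1 kcal/mol: by so much this step's barrier moves from B3LYP-D3(BJ)/def2-SVP, 22.4 kcal/mol, to ωB97M-V/def2-TZVP, 31.5 kcal/mol. Eight of ten of the 58 steps of its class computed alike show a move between +4.8 kcal/mol and +12.4 kcal/mol, with a median of +9.1 kcal/mol: this step lies inside that span. For a next step of this class computed alike: add the class's median to the barrier at B3LYP-D3(BJ)/def2-SVP and allow for 4.3 kcal/mol: so near the sum came to the barrier at ωB97M-V/def2-TZVP in eight of ten or more of these steps. On this step itself 22.4 kcal/mol with the median added gives 31.5 kcal/mol, 0.0 kcal/mol from the 31.5 kcal/mol at ωB97M-V/def2-TZVP: within that allowance.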